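Which bonds are made and broken, by atom label, in `C/[CH:9]=[CH:1]/[CH:3]=[CH:6]\[C:2](c1ccco1)=[C:5]=O>>C[C@H:9]1[CH:1]=[CH:3][CH:6]=[C:2](c2ccco2)[C:5]1=O`?

The step drawn here, read from left to right, is a six-electron ring closure of a dienylketene to a cyclohexa-2,4-dienone.

The one bond to be made is C5-C9, and no pair of bonded atoms is parted; what is lost are the second bonds of double bonds. The reactant is an open chain of six carbons running from C9 to C5. C9 bears a methyl group and one hydrogen and is double-bonded to C1. C3 and C6 form the middle double bond, with C1 and C2 drawn cis across it. C2 bears a furyl group, joined through the ring carbon next to the furan oxygen, and is double-bonded to C5, the ketene carbon, which is double-bonded to oxygen in turn. C5-C2 drops to a single bond. C1-C9 drops to a single bond, and C6-C3 drops to a single bond. C3-C1 rises to a double bond, and C2-C6 rises to a double bond. The product holds a new six-membered carbon ring, closed by C5-C9: C5 is now a ketone carbon, C9 is a stereocentre bearing the methyl group and one hydrogen, and C2 carries the furyl group on a ring double bond.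

The two barriers told here count from the reactant at its lowest located minimum; in this class one molecule passes through the saddle point; all at B3LYP-D3(BJ)/def2-SVP, geometries and harmonic frequencies too, as an ideal gas at 298.15 K and 1 atm. Zero-point energy, thermal enthalpy and entropy all change on the way up; the first two changes, and minus the temperature times the third, make the electronic barrier a free energy of activation. +2.1 kcal/mol: that is the correction of this step, whose barrier is 7.1 kcal/mol in electronic energy and 9.2 kcal/mol in free energy. +1.3 kcal/mol is the median correction over 122 of the class's steps, and +0.5 kcal/mol to +2.1 kcal/mol holds four in five of them; the step told here lies at the upper end of that range. With 1.3 kcal/mol added, the electronic barrier met the barrier in free energy within 0.8 kcal/mol in at least four of five counted steps; the same serves for a further step of the class. 7.1 kcal/mol plus 1.3 kcal/mol makes 8.4 kcal/mol; computed: 9.2 kcal/mol; the gap, 0.8 kcal/mol, lies inside the margin.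

How often such an estimate holds was counted on some computed cases of the class; for further cases it may hold less often.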